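Every bond, both stereocentres and the whole aromatic portion stay the same on both sides of this step. The molecule is `c1n2[c:9]([C@H:5]3[CH2:3][CH2:8][C@@:2]([CH2:4][CH2:7]3)([OH:6])[CH3:1])nnc2c(Oc2cccc(c2C)Cl)cc1`. No bond forms or breaks: this is a cyclohexane ring leaving its chair. The moving part is the carbocycle C5-C3-C8-C2-C4-C7, closed by the C7-C5 bond. C5 carries the fused heteroaryl portion through C9, and C2, across the ring from it, carries the methyl C1 and the hydroxyl O6. In the chair, C9 on C5 is axial, C1 on C2 is equatorial and O6 on C2 is axial. A neural network potential named OrbMol v2 supplied the energies and structures.

The forecaster began from the substitution of the ring: only C5 and C2 carried groups, and they sat across from each other, so the motion was taken as that of plain cyclohexane with a modest strain offset. The starting chair was judged not to be the comfortable form, because the bulky fused heteroaryl on C5 was axial and pressed C9 and its ring on the axial hydrogens at C8 and C4, while the small hydroxyl O6 added little and the methyl C1 stayed out of trouble. Leaving the chair was expected to let C9 swing towards a pseudo-equatorial position and release part of that strain, which would lower the end point against the parent ring. The crest was expected to fall slightly less, because eclipsing along C3-C8 and C4-C7 still dominated there. The groups at C5 and C2 lay on opposite faces, so no internal hydrogen bond between the hydroxyl and the triazole nitrogens could rescue the end form, and the remote aryloxy portion was left to follow along. The forecaster therefore committed to a barrier slightly under the parent value and an end form somewhat nearer the start than in the parent ring.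

The calculation then follows the ring through the step. The ring starts as a chair and finishes as a twist-boat. The ring's puckering amplitude is 0.56 Å in the chair, 0.58 Å at the top and 0.80 Å in the twist-boat. Gas-phase electronic energy is meant, counted from the starting form, unless said otherwise. The step requires a 10.8 kcal/mol barrier in electronic energy, and it carries a free energy barrier of 11.2 kcal/mol at 298 K (low modes after Grimme). A single initial conformer stands behind the barrier. Counted from the start, the final form is 4.7 kcal/mol higher in electronic energy. The free energy of the step at 298 K comes to 4.6 kcal/mol. The end form faces 6.1 kcal/mol in electronic energy for the reverse step. The potential approximates ωB97M-V/def2-TZVPD. The forecast of 9.5 kcal/mol for the barrier in electronic energy came out 1.3 kcal/mol too low. For end minus start in electronic energy the guess was 4.0 kcal/mol, 0.7 kcal/mol too low. Whether this chair is the lower of the two was not computed. The opposite chair lies beyond this step and was not computed.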